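`CCC[C:5]1=[C:4](OC)[CH2:6][N:7]=[N:8][CH2:3]1>>CCC[C:5]([C:4](OC)=[CH2:6])=[CH2:3].[N:7]#[N:8]`

`CCC(=O)[C:5]1=[C:4](OC)[CH2:6][N:7]=[N:8][CH2:3]1>>CCC(=O)[C:5]([C:4](OC)=[CH2:6])=[CH2:3].[N:7]#[N:8]`

Read from left to right, both reactions drawn here are of one class: each is a retro-Diels-Alder loss of dinitrogen from a 3,6-dihydropyridazine to a diene.

Both the propyl member and the propanoyl member start from the same six-membered ring, and both give up its two nitrogens. Going round the ring: C3 and C6 are methylene carbons, C3 bonded to N8 and C5, and C6 bonded to N7 and C4; N7 and N8 are joined by a double bond; C4 and C5 are joined by a double bond. C4 carries a methoxy group in both. The bonds that break are C6-N7 and C3-N8, and no two atoms that start apart end up bonded. The rest is a shuffle of bond order: C4-C5 drops to a single bond, C6-C4 and C5-C3 each rise to a double bond, and N8-N7 ends as the triple bond of dinitrogen. The one change between the members is the group on C5: a propyl chain in the propyl member, and a propanoyl group, joined through its carbonyl carbon, in the propanoyl member. That group sits on a ring carbon that keeps all its neighbours and is directly bonded to C3, which loses its bond to N8. The products are dinitrogen and a diene, its methylene ends being C6 and C3, with the methoxy group on C4 and the changed group on C5.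

Gaps of 1.0 kcal/mol or less are left uncalled; the level B3LYP-D3(BJ)/def2-SVP and the gas phase hold for every barrier here; both kinds of energy rest on the geometries computed at B3LYP-D3(BJ)/def2-SVP, and the harmonic frequencies are computed there too; the two barriers have one kind of zero: the reactant at its lowest located minimum; to get the zero-point-corrected energy, the harmonic vibrations' zero-point energy is added to the electronic energy.

The barriers in electronic energy are 9.7 kcal/mol for the propyl member and 11.4 kcal/mol for the propanoyl member; the gap is 1.7 kcal/mol, and the lower barrier is the propyl member's.

In the zero-point-corrected energy, the propyl member has a barrier of 8.3 kcal/mol and the propanoyl member one of 9.8 kcal/mol: the two lie 1.5 kcal/mol apart, and the propyl member has the lower barrier.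

With the change of the kind of energy the propyl member's barrier moves by -1.4 kcal/mol and the propanoyl member's by -1.6 kcal/mol; taken as the propanoyl member's barrier less the propyl member's, the gap is +1.7 kcal/mol in electronic energy and +1.5 kcal/mol in the zero-point-corrected energy, a move of 0.2 kcal/mol.

Across 315 counted pairs of 253 reactions in this class, 1.8 kcal/mol is the median size of a barrier's move and 0.1 kcal/mol that of a gap's; eight of ten gaps move by 0.3 kcal/mol or less; of the 144 pairs whose gap is called in electronic energy, the order is kept in the zero-point-corrected energy by 131, turned round by none and too close to call for 13; this pair is one of those counted.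

Turning to a further pair of the class, what the gap is in electronic energy serves as the estimate in the zero-point-corrected energy, and 0.3 kcal/mol is what eight of ten keep within; against a gap's 0.1 kcal/mol, a barrier's own median move is 1.8 kcal/mol: twice as much or more; what is counted is how the change of the kind of energy carries through a pair, not the error of the harmonic treatment.

This pair's gap moves by 0.2 kcal/mol, within the 0.3 kcal/mol that eight of ten keep; the propyl member has the lower barrier in electronic energy and in the zero-point-corrected energy alike: the order holds.

How often such an estimate holds was counted on some computed cases of the class; for further cases it may hold less often.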